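The drawn reaction, `FC(F)[C:3]([CH:9]=[C:7]=[O:6])=[O:5].FC(F)(F)/[N:4]=[CH:1]/c1ccccc1>>FC(F)[C:3]1=[CH:9][C:7](=[O:6])[N:4](C(F)(F)F)[C@H:1](c2ccccc2)[O:5]1`, puts a difluoromethyl group on the carbonyl carbon C3, which is joined through C9 to the ketene carbon C7. In the imine, a trifluoromethyl group sits on N4 and a phenyl group on C1.

The step drawn here, read from left to right, is a [4+2] cycloaddition of an alpha-oxoketene with an imine to a 2,3-dihydro-1,3-oxazin-4-one.

The new bonds are O5-C1 and C7-N4. In the same step C3-C9 rises to a double bond, while O5-C3, C9-C7 and C1-N4 each drop to a single bond. The product holds a six-membered ring.

From the structures one would expect C7 to be highly electrophilic and N4 to be the nucleophilic end. The forecaster reasoned that the trifluoromethyl group would sharply lower the donor ability of N4 and raise the barrier. It expected the difluoromethyl group to make C7 even more electrophilic. It expected the phenyl group to stabilize developing positive character at C1. The forecaster judged that an intrinsically reactive ketene would still react readily with the deactivated imine. The barrier should then stand somewhat above that of a simple imine. The forecaster reasoned that two pi bonds would become two sigma bonds, an amide and an enol ether. It thought the cumulated ketene bond was weak. The step should therefore be strongly exothermic. The forecaster expected the trifluoromethyl group on nitrogen to weaken the amide and temper that value.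

Energies are given in electronic energy at ωB97M-V/def2-TZVP//B3LYP-D3(BJ)/def2-SVP in the gas phase, unless something else is named, and a barrier is counted from the separated molecules.

The calculation places the climb to the saddle point at a 4.8 kcal/mol barrier in electronic energy above the separated molecules at ωB97M-V/def2-TZVP//B3LYP-D3(BJ)/def2-SVP in the gas phase. The blind forecast of 16.0 kcal/mol for the barrier in electronic energy above the separated molecules at ωB97M-V/def2-TZVP//B3LYP-D3(BJ)/def2-SVP in the gas phase was 11.2 kcal/mol too high.

The same saddle point can be quoted in several kinds of energy. Zero-point energy comes in with a 6.1 kcal/mol barrier in electronic energy with zero-point energy above the separated molecules at ωB97M-V/def2-TZVP//B3LYP-D3(BJ)/def2-SVP in the gas phase. Enthalpy then gives a 5.8 kcal/mol barrier in enthalpy above the separated molecules at ωB97M-V/def2-TZVP//B3LYP-D3(BJ)/def2-SVP in the gas phase.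

The free energy of activation is the difference in Gibbs free energy between the transition state and the starting point, the quantity that enters the rate constant.

For this step the computed value is a 19.1 kcal/mol barrier in free energy (harmonic, 1 atm) above the separated molecules at ωB97M-V/def2-TZVP//B3LYP-D3(BJ)/def2-SVP in the gas phase. A separate treatment of the low modes gives a 20.5 kcal/mol barrier in free energy (low modes after Grimme, 1 atm) above the separated molecules at ωB97M-V/def2-TZVP//B3LYP-D3(BJ)/def2-SVP in the gas phase. A change of standard state yields a 17.2 kcal/mol barrier in free energy (harmonic, 1 M) above the separated molecules at ωB97M-V/def2-TZVP//B3LYP-D3(BJ)/def2-SVP in the gas phase. With the low modes treated as before, the same change yields an 18.7 kcal/mol barrier in free energy (low modes after Grimme, 1 M) above the separated molecules at ωB97M-V/def2-TZVP//B3LYP-D3(BJ)/def2-SVP in the gas phase.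

All of these values count from the separated molecules. The two partners also form a complex at the reactant end of the path, and this minimum is a zero of its own. That second zero yields an 11.1 kcal/mol barrier in electronic energy above the complex of the two partners at ωB97M-V/def2-TZVP//B3LYP-D3(BJ)/def2-SVP in the gas phase. Its counterpart with the low modes treated separately is a 13.6 kcal/mol barrier in free energy (low modes after Grimme, 1 atm) above the complex of the two partners at ωB97M-V/def2-TZVP//B3LYP-D3(BJ)/def2-SVP in the gas phase.

The path ends in the product. The calculation gives a reaction energy of -22.0 kcal/mol in electronic energy between the minima at the two ends of the path at ωB97M-V/def2-TZVP//B3LYP-D3(BJ)/def2-SVP in the gas phase. The geometry calculation gives a reaction energy of -22.4 kcal/mol in electronic energy between the minima at the two ends of the path at B3LYP-D3(BJ)/def2-SVP in the gas phase. The relaxed species give a reaction energy of -28.2 kcal/mol in electronic energy between the separate, relaxed molecules of the two sides at ωB97M-V/def2-TZVP//B3LYP-D3(BJ)/def2-SVP in the gas phase. The blind forecast of -31.0 kcal/mol for the reaction energy in electronic energy between the separate, relaxed molecules of the two sides at ωB97M-V/def2-TZVP//B3LYP-D3(BJ)/def2-SVP in the gas phase was 2.8 kcal/mol too low.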